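Two aldehydes are set against one diene, `C=CC=C`, and the reaction as drawn for the first of them is `[CH2:4]=[CH:3][CH:1]=[CH2:9].N#Cc1cccc([CH:8]=[O:7])c1>>N#Cc1cccc([C@H:8]2[CH2:4][CH:3]=[CH:1][CH2:9][O:7]2)c1`. The second aldehyde is `[O:7]=[CH:8]C(F)F`. The aldehyde carbon is C8 and its oxygen is O7. The group that varies sits directly on C8, an atom that gains a bond, and next to O7, which gains one too. In one member that group is 3-cyanophenyl, with the cyano group at a meta position of the ring; in the other it is difluoromethyl, whose carbon bears both fluorines. Two bonds form: C4-C8 at the carbon that carries the group, and C9-O7 at the carbonyl oxygen, which closes the ring.

The forecaster pictured the diene supplying the filled orbital and the carbonyl the empty one. Anything that lowered that empty orbital or made the carbonyl carbon more positive should then lower the barrier. One would expect the difluoromethyl group to pull electron density strongly through the sigma framework and to leave C8 markedly electrophilic. The forecaster thought the meta cyano group would act only weakly from a distance. It reasoned that the aryl ring would stabilise the aldehyde by conjugation, and that this conjugation would be partly lost as C8 turned tetrahedral. The forecaster concluded that the difluoromethyl member would have the lower barrier and that a distinct gap would separate the two barriers.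

Here the level is ωB97M-V/def2-TZVP//B3LYP-D3(BJ)/def2-SVP in the gas phase, energies are told in electronic energy and a barrier is measured from the separated molecules, save where something else is named. The blind forecast that the difluoromethyl member would have the lower barrier holds: the barrier in electronic energy above the separated molecules at ωB97M-V/def2-TZVP//B3LYP-D3(BJ)/def2-SVP in the gas phase for the 3-cyanophenyl member, 24.3 kcal/mol, is higher than that for the difluoromethyl member, 19.5 kcal/mol. As to the size of the difference, the blind forecast of 4.0 kcal/mol for the gap by which the difluoromethyl member would lie below the other, both barriers taken in electronic energy above the separated molecules at ωB97M-V/def2-TZVP//B3LYP-D3(BJ)/def2-SVP in the gas phase, came out 0.8 kcal/mol too small, which counts as a hit. For the exchange of groups on C8, the barrier in electronic energy above the separated molecules at ωB97M-V/def2-TZVP//B3LYP-D3(BJ)/def2-SVP in the gas phase of the difluoromethyl member lies 4.8 kcal/mol below that of the 3-cyanophenyl member.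

At the transition state of each member the reacting atoms form a ring of six atoms, and the shape is endo. Beside the two forming bonds, C8-O7 drops to a single bond, C3-C1 rises to a double bond, and C4-C3 and C1-C9 drop to single bonds. By bond order is meant the Wiberg bond order in the IAO basis, by charge the IAO charge, at B3LYP-D3(BJ)/def2-SVP. How far have C4-C8 and C9-O7 come at each transition state, and what charge sits on their atoms? The two members are about the same in the mean share of their change in bond order that the two forming bonds have made, the charge on C4, the charge on C9, the charge on C8 and the charge on O7, all at the transition state.

How evenly do the two forming bonds change within each member? The synchronicity at the transition state of the difluoromethyl member, 0.82, is smaller than that at the transition state of the 3-cyanophenyl member, 0.96. At the transition state of the 3-cyanophenyl member, C4-C8 and C9-O7 are about equally far along.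

Where the step ends is the next matter. The products are `N#Cc1cccc([C@H:8]2[CH2:4][CH:3]=[CH:1][CH2:9][O:7]2)c1` and `FC(F)[C@@H:8]1[CH2:4][CH:3]=[CH:1][CH2:9][O:7]1`, each a six-membered ring with one oxygen and with the new double bond at C3-C1. The reaction energy in electronic energy between the separate, relaxed molecules of the two sides at ωB97M-V/def2-TZVP//B3LYP-D3(BJ)/def2-SVP in the gas phase for the difluoromethyl member, -33.9 kcal/mol, is lower than that for the 3-cyanophenyl member, -25.6 kcal/mol. For a second reading of the barriers, the barrier in electronic energy above the separated molecules at B3LYP-D3(BJ)/def2-SVP in the gas phase for the difluoromethyl member, 13.8 kcal/mol, is lower than that for the 3-cyanophenyl member, 19.2 kcal/mol.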